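Let us start with what the forecaster could see, and what not. It had the two drawn molecules, the product, the bonds that change, the level and the medium. It had no energy, no length and no bond order from any calculation. On the board: partner A is `C[C:9]1=[CH:1]C[CH:7]=[CH:6]1`, which bears C1, C6, C7 and C9, and partner B is `[CH2:2]=[CH:3]C(=O)C(F)(F)F`, which bears C2 and C3. Partner A is a five-membered ring with two double bonds and a methyl group on C9. Partner B is an alkene whose C3 carries a ketone with a trifluoromethyl group, while C2 is a plain methylene end. Two new bonds are drawn in the product, C1-C3 and C7-C2. The reacting atoms make a ring of six at the transition state, and the approach is exo with the enone s-cis.

Now the reasoning from the structures alone. The forecaster reasoned that the trifluoromethyl ketone pulls electron density strongly out of the alkene, and that C2 should therefore be the most electrophilic carbon. It reasoned that the methyl group on C9 should put the largest lobe of the filled orbital of the ring on C1. The forecaster judged that joining C1 to C3 would be the less well matched of the two orientations, so that the barrier should sit somewhat above that of the alternative. It thought that the activation of the alkene would still keep the climb low. The forecaster expected the bond to the unsubstituted end C2 to be the shorter contact at the transition state, and the bond to the substituted C3 was expected to stay long. The methyl group next to C1 was thought to stretch that contact further. The forecaster assumed that the reaction would give off a good deal of energy, and that the transition state should therefore come early.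

We turn to the calculation, geometry before energy. For the contact next to the methyl-bearing carbon, the optimised saddle point has C1-C3 at 2.52 Å at the transition state. On this distance, the forecast of 2.48 Å for C1-C3 was 0.04 Å too short, which counts as a hit. At the methylene end of partner B we find C7-C2 at 2.06 Å. The forecast of 2.14 Å for C7-C2 was 0.08 Å too long, which counts as a hit.

How far have the bonds come at that point? A word on bookkeeping: bond orders are Wiberg bond orders in the IAO basis and charges are IAO charges, at B3LYP-D3(BJ)/def2-SVP. In those terms C1-C3 stands at 23% of its change in bond order at the transition state, and C7-C2 stands at 47% of its change in bond order. The average is the next thing to write down: on average the two forming bonds stand at 35% of their change in bond order. As for the position of the saddle point along the path, the blind forecast that the transition state would be early holds: the saddle point is early.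

What remains is the height of the climb, and for that we need a convention: barriers are counted from the separated molecules; unless something else is named they are given in electronic energy, in the gas phase, at ωB97M-V/def2-TZVP//B3LYP-D3(BJ)/def2-SVP. The far side of the reaction comes out as a -32.3 kcal/mol reaction energy in electronic energy between the separate, relaxed molecules of the two sides at ωB97M-V/def2-TZVP//B3LYP-D3(BJ)/def2-SVP in the gas phase. For the climb itself the calculation gives a 9.1 kcal/mol barrier in electronic energy above the separated molecules at ωB97M-V/def2-TZVP//B3LYP-D3(BJ)/def2-SVP in the gas phase. Set against this value, the blind forecast of 11.0 kcal/mol for the barrier in electronic energy above the separated molecules at ωB97M-V/def2-TZVP//B3LYP-D3(BJ)/def2-SVP in the gas phase was 1.9 kcal/mol too high, which counts as a hit.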